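How far along its path does the saddle point of this step lie, and where does that stand among steps of its kind?

Start with the ring of atoms in which the bonds change, and with the reaction that holds it: `Clc1ccc([CH:3]=[N+:4]=[N-:9])cc1.N#C[C:8]#[C:5]C#N>>N#C[C:8]1=[C:5](C#N)[N:9]=[N:4][C@@H:3]1c1ccc(Cl)cc1`. At the saddle point the reacting atoms C3, N4, N9, C5 and C8 form a ring of five. As drawn, from left to right, this step is a 1,3-dipolar cycloaddition of a diazo compound to an alkyne.

Walk round those atoms with the drawing in front of you. The diazo compound carries three of them in a row: C3 is double-bonded to N4, and N4 is double-bonded to N9, with a formal plus charge on N4 and a formal minus charge on N9. C3 bears one hydrogen and a phenyl ring, and that ring carries a chlorine atom at its para position. The alkyne brings the other two reacting atoms, C8 and C5, joined by a triple bond. Each of them bears a cyano group, so this molecule is a chain of three triple bonds linked by single bonds.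

Now read across the arrow. Two new bonds join the two molecules. C3-C8 forms at one end of the diazo unit, and N9-C5 forms at the other. C3-N4 drops to a single bond. C8-C5 drops to a double bond. N9-N4 is drawn as a double bond on both sides of the arrow. Every bond present among the reacting atoms on the left is still a bond on the right, so nothing breaks apart in this step. The product as drawn carries no formal charges.

Look also at what stands beside the new bonds. C3 keeps its hydrogen and its chlorophenyl group, is now joined to N4 and C8, and is a stereocentre as drawn. C8 and C5 keep their cyano groups, so each end of the new double bond bears one. At C3-C8 the chlorophenyl group stands on one end and a cyano group on the other. At N9-C5 the nitrogen end carries N4 alone, and the carbon end carries a cyano group.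

At B3LYP-D3(BJ)/def2-SVP in the gas phase: electronic energies, counted from the complex of the two partners; a bond's progress is the share made of its change in Wiberg bond order between the path's two ends. The step has a barrier of 11.7 kcal/mol and a reaction energy of -38.3 kcal/mol. At the saddle point C3-C8 measures 2.20 Å (bond order 0.30) and N9-C5 measures 2.32 Å (bond order 0.24). The 233 steps of its class, computed alike, have a median of 27% for how far the two forming bonds have come at the saddle point, and eight of ten lie between 23% and 30%; here it is 26% on the mean: this step lies inside that span. Of these steps the half with a reaction energy of -44.0 kcal/mol or under has its saddle points at a median of 25%, the other half at 28%: in this class the bonds have come less far at the saddle points of the more downhill steps; this step is of the less downhill half. The 87 classes computed alike, cut in three by their median reaction energies: in the most downhill third (-107.9 kcal/mol to -31.5 kcal/mol) the classes' saddle points lie at a median of 27%, in the middle third at 39%, in the third at the uphill end (-9.5 kcal/mol to +39.7 kcal/mol) at 51%; this step's class, at -44.0 kcal/mol, is of the first third; for related steps textbooks know this direction, the more downhill the earlier the saddle point, as the Hammond postulate. Eight of ten or more of the steps of this step's class keep within 4 points of its median; allow for as much on a next step of the class; less far the more downhill that next step is. On the same geometries the more reliable ωB97M-V/def2-TZVP puts this step's reaction energy about 9 kcal/mol lower than B3LYP-D3(BJ)/def2-SVP does, which would make it about -47 kcal/mol. At ωB97M-V/def2-TZVP the median reaction energy for this step's class would be about -49 kcal/mol in place of -44.0 kcal/mol.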